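Let us start with what is drawn on the board. The reactant `[CH2:5]=[CH:2]/[CH:8]=[CH:4]\[CH2:9]c1cccnc1` has a methylene carbon, C9, bonded on one side to a pyridine ring and on the other to C4. From C4 the chain runs on through C8 and C2 to the terminal methylene C5. H9 sits on C9. In the product `[CH3:5]/[CH:2]=[CH:8]\[CH:4]=[CH:9]\c1cccnc1` that hydrogen belongs to a methyl group at C5. H9-C9 breaks and H9-C5 forms. C9-C4 rises to a double bond and C4-C8 drops to a single bond. C8-C2 rises to a double bond and C2-C5 drops to a single bond.

What would one say with the structures alone? The forecaster reasoned that the hydrogen would pass from one chain end to the other in a single event, shared between both carbons on the way. It expected a costly climb for the bare carbon chain, since one bond to hydrogen would have to loosen while its replacement is still weak. The forecaster argued that the ring next to C9 should spread out the character developing there, so the climb should come out somewhat cheaper than in the parent chain. For the reaction energy, the forecaster thought that the product would profit from the diene joining up with the ring and from a more substituted alkene. It expected a small penalty from the methyl group lying on the same side as the chain, and it guessed a net release of energy.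

Now we need a convention: unless something else is named, an energy here is an electronic energy at ωB97M-V/def2-TZVP on geometries from B3LYP-D3(BJ)/def2-SVP in the gas phase, and a barrier is counted from the reactant at its lowest located minimum. For our hydrogen shift the calculation gives a 35.6 kcal/mol barrier in electronic energy above the reactant at its lowest located minimum at ωB97M-V/def2-TZVP//B3LYP-D3(BJ)/def2-SVP in the gas phase. On the height of the climb, the blind forecast of 32.0 kcal/mol for the barrier in electronic energy above the reactant at its lowest located minimum at ωB97M-V/def2-TZVP//B3LYP-D3(BJ)/def2-SVP in the gas phase came out 3.6 kcal/mol too low. The two sides of the step differ by a reaction energy of -4.6 kcal/mol in electronic energy between the separate, relaxed molecules of the two sides at ωB97M-V/def2-TZVP//B3LYP-D3(BJ)/def2-SVP in the gas phase. The blind forecast of -7.0 kcal/mol for the reaction energy in electronic energy between the separate, relaxed molecules of the two sides at ωB97M-V/def2-TZVP//B3LYP-D3(BJ)/def2-SVP in the gas phase came out 2.4 kcal/mol too low.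

From where do we count? The path itself ends in a minimum of its own, and from it we obtain a 33.1 kcal/mol barrier in electronic energy above the minimum at the reactant end of the path at ωB97M-V/def2-TZVP//B3LYP-D3(BJ)/def2-SVP in the gas phase.

Next we keep the geometries and change the level: with the saddle point and the minima on both sides kept as optimised at B3LYP-D3(BJ)/def2-SVP, the barrier in electronic energy above the reactant at its lowest located minimum in the gas phase comes to 31.2 kcal/mol at B3LYP-D3(BJ)/def2-SVP, 35.0 kcal/mol at M06-2X/def2-TZVP, 35.0 kcal/mol at ωB97X-D/6-311+G(d,p) and 35.6 kcal/mol at ωB97M-V/def2-TZVP. Against the level of the geometry, going from B3LYP-D3(BJ)/def2-SVP to M06-2X/def2-TZVP//B3LYP-D3(BJ)/def2-SVP, in electronic energy in the gas phase, raises the barrier, counted from the reactant at its lowest located minimum, by 3.9 kcal/mol. Likewise, going from B3LYP-D3(BJ)/def2-SVP to ωB97X-D/6-311+G(d,p)//B3LYP-D3(BJ)/def2-SVP, in electronic energy in the gas phase, raises the barrier, counted from the reactant at its lowest located minimum, by 3.9 kcal/mol.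

The medium comes at the end. For acetonitrile, going from the gas phase to the SMD (solvation model based on density) continuum model of acetonitrile at B3LYP-D3(BJ)/def2-SVP, in electronic energy, moves the barrier, counted from the reactant at its lowest located minimum, by 0.1 kcal/mol, which counts as about the same. For toluene, going from the gas phase to the SMD (solvation model based on density) continuum model of toluene at B3LYP-D3(BJ)/def2-SVP, in electronic energy, moves the barrier, counted from the reactant at its lowest located minimum, by 0.2 kcal/mol, which counts as about the same.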